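The chloro member: `C[C:9](Cl)=[CH2:7].C[C:2](=[O:6])[O:10][OH:5]>>C[C@:9]1(Cl)[CH2:7][O:5]1.C[C:2]([OH:6])=[O:10]`. The methyl member: `C[C:9](C)=[CH2:7].C[C:2](=[O:6])[O:10][OH:5]>>C[C:9]1(C)[CH2:7][O:5]1.C[C:2]([OH:6])=[O:10]`. One class holds both reactions shown: taken from left to right as drawn, either one is an epoxidation of an alkene by a peracid (the Prilezhaev reaction).

The peracid on the left-hand side and the acetic acid on the right-hand side are the same in both reactions, and so is the set of bonds that changes. Beside the peracid, the left-hand side of each member holds an alkene with a methylene end at C7 and a double bond from C7 to C9. Beside the acid, the right-hand side holds an epoxide, a three-membered ring of C7, C9 and O5. C7-O5 and C9-O5 are new bonds, and H5-O6 is a new bond as well. O5-O10 and O5-H5 are gone. C7-C9 drops to a single bond, C2-O6 drops to a single bond, and O10-C2 rises to a double bond. The one group that is changed stands on C9: a chloro group in the chloro member, a methyl group in the methyl member. On the left-hand side it sits directly on C9, an atom of the double bond; on the right-hand side it sits directly on C9, a ring atom bonded to O5 and C7.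

For both members the reaction energy is taken between the separate, relaxed molecules of the two sides, right-hand side less left-hand side; the structures of reactants and products were optimised once, at B3LYP-D3(BJ)/def2-SVP, and both levels use them; lower means further towards the negative; at 1.0 kcal/mol or less apart, two reaction energies are too close to call; the reaction energies compared are electronic ones, for the gas phase. The reaction energies at M06-2X/def2-TZVP are -52.9 kcal/mol (the chloro member) and -54.2 kcal/mol (the methyl member), so that the methyl member lies 1.3 kcal/mol lower. At ωB97M-V/def2-TZVP the reaction energy of the chloro member is -50.0 kcal/mol and that of the methyl member -51.0 kcal/mol; neither is named as the lower, since 1.0 kcal/mol is too close to call. The difference, the methyl member's reaction energy less the chloro member's, is itself a reaction energy: that of a formal exchange, the methyl member's reaction run forwards and the chloro member's run backwards. On going from M06-2X/def2-TZVP to ωB97M-V/def2-TZVP the reaction energy of the chloro member shifts by +2.9 kcal/mol, the one of the methyl member by +3.2 kcal/mol: the difference goes from -1.3 kcal/mol to -1.0 kcal/mol, a change of 0.3 kcal/mol. In this class, where 570 pairs of 412 reactions are counted, a reaction energy shifts by 3.1 kcal/mol in the median, a difference by 0.1 kcal/mol (sizes only); eight in ten differences change by 0.4 kcal/mol at most; a lower member can be named at M06-2X/def2-TZVP in 315 pairs: at ωB97M-V/def2-TZVP the same member is lower in 292, the other in none, and the call is too close in 23; this pair was itself counted. For one more pair from the class, the difference at M06-2X/def2-TZVP serves as the estimate at ωB97M-V/def2-TZVP, to within 0.4 kcal/mol eight times out of ten; in 292 of the 315 ranked pairs the lower member stays the same; the 0.1 kcal/mol of a difference compares with 3.1 kcal/mol for a reaction energy on its own: at least double; the accuracy of either level is not what these counts test. Held against that rule, this pair's difference changes by 0.3 kcal/mol, within the rule's 0.4 kcal/mol; at M06-2X/def2-TZVP the lower reaction energy belongs to the methyl member; at ωB97M-V/def2-TZVP the call is too close.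

How often such an estimate holds was counted on some computed cases of the class; for further cases it may hold less often.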